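Two molecules, one step: `C/[N:6]=[N+:5](\C)[N-:7]c1ccccc1.Br[C:1]#[CH:2]>>C[N:6]1[N:5](C)[N:7](c2ccccc2)[CH:2]=[C:1]1Br`. The forecaster thought of the nitrogen chain as an electron-rich dipole. The step drawn here, read from left to right, is a 1,3-dipolar cycloaddition of an azimine to an alkyne. Partner A is `C/[N:6]=[N+:5](\C)[N-:7]c1ccccc1`, which bears N5, N6 and N7, and partner B is `[CH:2]#[C:1]Br`, which bears C1 and C2.

I read the drawing before anything else. N5 sits in the middle of the chain and carries the formal positive charge. It also carries a methyl group. N6 is joined to N5 by a double bond and carries a second methyl group. N7 carries the formal negative charge and the phenyl ring. On the alkyne, C1 carries bromine and C2 carries hydrogen. The ends of the chain must reach the ends of the alkyne. N6-C1 forms and N7-C2 forms. The product ring has five members: N6, N5, N7, C2 and C1. N6-N5 drops to a single bond. C1-C2 is a triple bond on the left and a double bond in the ring. I commit to that bookkeeping and move on.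

Now I follow the forecaster through the lengths. The forecaster reasoned that the anionic N7 should be the most nucleophilic site. It reasoned that the bond to C2 should therefore lead. The forecaster judged that bromine would leave the alkyne only weakly polarized. It concluded that the dipole should set the pairing. N7-C2 was expected to be the shorter forming bond at the saddle point, and N6-C1 was expected to be the longer one.

The barrier comes next. The forecaster argued the barrier from both sides. Azimines should be reactive dipoles with high-lying occupied orbitals, and an unhindered alkyne should lower the cost. Against that, losing the conjugation of the phenyl ring with the anionic nitrogen should cost something on the way in. The forecaster concluded that two strong sigma bonds replacing weaker pi bonding should make the step exothermic. That should put the saddle point early, with both forming bonds still long against their final lengths.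

That is the forecast, and I leave it there. Now I fix the ground: what follows is enthalpy at ωB97M-V/def2-TZVP on geometries from B3LYP-D3(BJ)/def2-SVP in the gas phase wherever nothing else is named, with each barrier counted from the separated molecules.

The shape of the path comes before any height. The path runs in one stage. The saddle point carries a single imaginary frequency of 323i cm-1. What separates the two sides? Between them stands a reaction energy in enthalpy between the separate, relaxed molecules of the two sides at ωB97M-V/def2-TZVP//B3LYP-D3(BJ)/def2-SVP in the gas phase that comes to -68.1 kcal/mol. How high is the climb on the way there? The calculation gives a barrier in enthalpy above the separated molecules at ωB97M-V/def2-TZVP//B3LYP-D3(BJ)/def2-SVP in the gas phase that comes to 12.0 kcal/mol. The blind forecast of 15.0 kcal/mol for the barrier in enthalpy above the separated molecules at ωB97M-V/def2-TZVP//B3LYP-D3(BJ)/def2-SVP in the gas phase lies 3.0 kcal/mol over the calculated value.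

Now the saddle-point geometry, one forming bond at a time. The optimised structure has N7-C2 at 2.13 Å at the transition state. The forecast of 2.15 Å for N7-C2 is 0.02 Å longer than the calculated value and counts as a hit. The methyl side is my other question. There I find N6-C1 at 2.23 Å. The forecast of 2.35 Å for N6-C1 is 0.12 Å longer than the calculated value and counts as a hit. For scale, I set beside them N7-C2 at 1.44 Å at the product end of the path and N6-C1 at 1.40 Å.

What moves as the molecules cross the saddle? Of the stretching of the two forming bonds in the imaginary mode, N6-C1 makes up 56%.

Now the electrons. The charges are IAO charges and the bond orders are of Wiberg's kind, in the IAO basis, at B3LYP-D3(BJ)/def2-SVP. In the frontier orbitals, the gap from the HOMO of partner B to the LUMO of partner A at B3LYP-D3(BJ)/def2-SVP, 6.0 eV, is larger than the gap from the HOMO of partner A to the LUMO of partner B at B3LYP-D3(BJ)/def2-SVP, 5.4 eV. How much charge crosses between the molecules? Partner A has given up 0.11 e of charge at the transition state, and partner B has taken up 0.11 e of charge at the transition state.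

I turn to the bonds themselves at the saddle point. The new bonds show an N6-C1 bond order of 0.28 at the transition state and an N7-C2 bond order of 0.33. The bonds of the reacting frame show an N6-N5 bond order of 1.35, an N5-N7 bond order of 1.29 and a C1-C2 bond order of 2.48.

How far has the step come? N6-C1 has covered 25% of the way to its product bond order, and N7-C2 has covered 32% of the way to its product bond order. The two forming bonds have made 29% of their change in bond order on average, with a synchronicity of 0.89 at the transition state. The blind forecast that the transition state would be early holds: the saddle point is early.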